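A: The forecaster saw the structures, the bonds that change, the level, the medium and what was asked. It saw no number of the calculation. Here is the step it had in front of it: `Fc1cccc(/[CH:4]=[CH:7]/[CH2:8][O:3][C:5](C(Cl)(Cl)Cl)=[NH:6])c1>>Fc1cccc([C@@H:4]([NH:6][C:5](C(Cl)(Cl)Cl)=[O:3])[CH:7]=[CH2:8])c1`

B: The step drawn here, read from left to right, is a [3,3]-sigmatropic rearrangement of an allylic imidate to an amide (the Overman type).

A: Read the drawing with me. O3 sits between C5 and the allylic carbon C8. C5 also carries the trichloromethyl group and the imine nitrogen N6. The chain runs from C8 through C7 to C4, and C4 carries the fluorine-bearing aryl ring.

B: Which bonds change, going by the two structures?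

A: N6-C4 forms and O3-C8 breaks. C5-O3 rises to a double bond, and C8-C7 rises to a double bond. N6-C5 drops to a single bond, and C7-C4 drops to a single bond. The reacting atoms N6, C5, O3, C8, C7 and C4 make a ring of six atoms at the transition state.

B: What did the forecaster make of that?

A: The forecaster expected a strongly exothermic step because an amide carbonyl replaces an imidate. The forecaster pictured a six-membered chair with both changing bonds stretched at the saddle point. It guessed the forming carbon-nitrogen bond to be the longer of the two. The forecaster guessed a figure for the barrier of an uncatalysed thermal shift in the gas phase. From the exothermicity and the stretched bonds, it concluded that the transition state should be early.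

B: Then let us go through the calculation, beginning with the path itself. What kind of saddle point is there?

A: The optimised structure has a single imaginary frequency of 359i cm-1. The path runs in one stage. At the saddle point the six atoms of the ring lie in a chair.

B: And the new bond between nitrogen and carbon?

A: The path ends with N6-C4 measuring 1.47 Å at the product end of the path, and the saddle point has N6-C4 measuring 2.25 Å at the transition state. The forecast of 2.25 Å for N6-C4 was exactly right, which counts as a hit.

B: Now the bond that breaks.

A: The path starts with O3-C8 measuring 1.45 Å at the reactant end of the path and arrives at O3-C8 measuring 2.05 Å at the transition state. The forecast of 2.00 Å for O3-C8 was 0.05 Å too short, which counts as a hit.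

B: How high does the path climb, and where does it end?

A: For the energies, barriers are counted from the reactant at its lowest located minimum; unless something else is named they are given in electronic energy, in the gas phase, at ωB97M-V/def2-TZVP//B3LYP-D3(BJ)/def2-SVP. The step as a whole comes to a reaction energy of -14.7 kcal/mol in electronic energy between the separate, relaxed molecules of the two sides at ωB97M-V/def2-TZVP//B3LYP-D3(BJ)/def2-SVP in the gas phase. For the climb, the barrier in electronic energy above the reactant at its lowest located minimum in the gas phase, always with the saddle point and the minima on both sides as optimised at B3LYP-D3(BJ)/def2-SVP, comes to 29.6 kcal/mol at B3LYP-D3(BJ)/def2-SVP, 32.6 kcal/mol at B3LYP/6-31G(d), 32.4 kcal/mol at PBE0-D3(BJ)/def2-TZVP, 33.9 kcal/mol at ωB97X-D/6-311+G(d,p) and 35.1 kcal/mol at ωB97M-V/def2-TZVP. The blind forecast of 31.0 kcal/mol for the barrier in electronic energy above the reactant at its lowest located minimum at ωB97M-V/def2-TZVP//B3LYP-D3(BJ)/def2-SVP in the gas phase was 4.1 kcal/mol too low.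

B: What happens to the climb with a continuum around the molecule?

A: Going from the gas phase to a conductor-like polarizable continuum model of toluene at B3LYP-D3(BJ)/def2-SVP, in electronic energy, lowers the barrier, counted from the reactant at its lowest located minimum, by 1.3 kcal/mol. Likewise, going from the gas phase to a conductor-like polarizable continuum model of acetonitrile at B3LYP-D3(BJ)/def2-SVP, in electronic energy, lowers the barrier, counted from the reactant at its lowest located minimum, by 2.4 kcal/mol.

B: Back to the atoms of the ring. How far have the bonds come at the saddle point?

A: One convention applies here: charges are IAO charges and bond orders are Wiberg bond orders in the IAO basis, at B3LYP-D3(BJ)/def2-SVP. The two bonds in question stand with N6-C4 with a bond order of 0.26 at the transition state and O3-C8 with a bond order of 0.32. Around the ring the structure has C5-O3 with a bond order of 1.42 and N6-C5 with a bond order of 1.55. The carbon chain has C8-C7 with a bond order of 1.48 and C7-C4 with a bond order of 1.42.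

B: Does the oxygen show anything in its charge?

A: It goes from O3 with a charge of -0.32 e at the reactant end of the path to O3 with a charge of -0.44 e at the transition state.

B: And the two bonds measured against each other?

A: N6-C4 stands at 28% of its change in bond order, and O3-C8 stands at 65% of its change in bond order. O3-C8 is further along than N6-C4 at the transition state, and along the path O3-C8 changes before N6-C4. The step comes out with a synchronicity of 0.60 at the transition state. In the imaginary mode the picture is this: N6-C4 makes up 44% of the stretching of the two forming and breaking bonds in the imaginary mode, and O3-C8 makes up 56% of the stretching of the two forming and breaking bonds in the imaginary mode.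

B: Where does that place the saddle point along the path?

A: The two forming and breaking bonds have made 46% of their change in bond order on average at the transition state. The blind forecast that the transition state would be early does not hold: the saddle point is central.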